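A forecaster of this step saw the structures and the list of bonds that change, and no number of the calculation. The step as drawn is `C[C@H:4]1[C:5](=[O:9])[CH2:7][CH:2]=[C:6]1c1ccc(Cl)cc1>>C/[CH:4]=[C:6](\c1ccc(Cl)cc1)[CH:2]=[CH2:7].[C-:5]#[O+:9]`. As drawn, from left to right, this step is a cheletropic loss of carbon monoxide from a cyclic ketone to a diene. The reactant holds a five-membered ring with a ketone group, a methyl group and a chlorophenyl group. C5 carries O9 and is bonded to C4 and C7. C4 bears the methyl group and is bonded to C6. C6 bears the chlorophenyl ring and is double-bonded to C2, and C2 is bonded to the methylene C7. C4-C5 and C7-C5 break, and C5 leaves with O9 as carbon monoxide. C4-C6 rises to a double bond, C2-C7 rises to a double bond, C5-O9 rises to a triple bond and C6-C2 drops to a single bond.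

The forecaster reasoned that radical or partial charge character on C4 would be stabilised by the methyl group and, mistakenly, that it would spread through C6 into the aryl ring; C6 is the middle carbon of that allyl unit, so such character spreads to C2 instead. The forecaster reasoned that the bare methylene C7 would have no such help, so C7-C5 should trail behind C4-C5; that premise is mistaken too, since radical or charge character on C7 can spread through C2 and C6 into the aryl ring. The forecaster expected a transition state with C4-C5 noticeably longer than C7-C5. The forecaster argued that the cost of the step should lie in breaking two carbon-carbon bonds, with products only mildly favourable in electronic energy. The forecaster reasoned that aryl conjugation in the product diene and the methyl group should lower that cost against the unsubstituted parent. The forecaster concluded that a near balance of the two sides should place the transition state at the centre of the path.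

Now the energies of the path. What follows is electronic energy at ωB97M-V/def2-TZVP on geometries from B3LYP-D3(BJ)/def2-SVP in the gas phase wherever nothing else is named, with each barrier counted from the reactant at its lowest located minimum. Between the two ends of the path the calculation places a reaction energy of 25.1 kcal/mol in electronic energy between the separate, relaxed molecules of the two sides at ωB97M-V/def2-TZVP//B3LYP-D3(BJ)/def2-SVP in the gas phase. At this level the forecast of mildly favourable products does not hold: the products lie above the reactant. The pass between them is the next question. On the geometries optimised at B3LYP-D3(BJ)/def2-SVP, the saddle point's and those of the minima on both sides, the barrier in electronic energy above the reactant at its lowest located minimum in the gas phase comes to 53.6 kcal/mol at B3LYP-D3(BJ)/def2-SVP, 51.7 kcal/mol at B3LYP-D3(BJ)/6-31G(d), 53.3 kcal/mol at M06-2X/6-311+G(d,p), 53.5 kcal/mol at M06-2X/def2-TZVP and 55.6 kcal/mol at ωB97M-V/def2-TZVP. The blind forecast of 46.0 kcal/mol for the barrier in electronic energy above the reactant at its lowest located minimum at ωB97M-V/def2-TZVP//B3LYP-D3(BJ)/def2-SVP in the gas phase was 9.6 kcal/mol too low.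

Next comes the geometry of the saddle point, which has a single imaginary frequency of 487i cm-1. The path has a single stage. On the methyl side, the path opens with C4-C5 at 1.54 Å at the reactant end of the path and reaches C4-C5 at 2.10 Å at the transition state. The forecast of 2.25 Å for C4-C5 was 0.15 Å too long, which counts as a hit. The methylene side has C7-C5 at 1.53 Å at the reactant end of the path and then C7-C5 at 2.13 Å at the transition state. The forecast of 2.08 Å for C7-C5 was 0.05 Å too short, which counts as a hit. C4-C5 at the transition state, 2.10 Å, and C7-C5, 2.13 Å, are about the same.

How far have the bonds come in electronic terms? By bond order is meant the Wiberg bond order in the IAO basis, by charge the IAO charge, at B3LYP-D3(BJ)/def2-SVP. The bond order of C4-C5 at the transition state, 0.41, and that of C7-C5, 0.40, are about the same. The diene framework shows C4-C6 with a bond order of 1.34 at the transition state, C2-C7 with a bond order of 1.43 and C6-C2 with a bond order of 1.38. The departing unit has C5-O9 with a bond order of 2.24. C4-C5 stands at 57% of its change in bond order, and C7-C5 stands at 59% of its change in bond order. The two breaking bonds have made 58% of their change in bond order on average. The step has a synchronicity of 0.99 at the transition state. At the transition state, C7-C5 and C4-C5 are about equally far along. Along the path C7-C5 and C4-C5 change together. Of the stretching of the two breaking bonds in the imaginary mode, C4-C5 makes up 45%. What remains is the place of the saddle point on the path. The blind forecast that the transition state would be central holds: the saddle point is central.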